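Which bonds have to be broken and made in `N#C[C:6]1=[C:1](C#N)[C@H:2]2[CH2:8][CH2:5][C@@H:4]1[CH:3]=[C:11]2c1ccccc1>>N#C[c:6]1[c:1](C#N)[cH:2][c:11](-c2ccccc2)[cH:3][cH:4]1.[CH2:8]=[CH2:5]`, among them C2-C8, C4-C5 and C5-C8?

As drawn, from left to right, this step is a retro-Diels-Alder loss of an alkene from a bicyclooctadiene to an arene.

C2-C8 and C4-C5 break. These two single bonds tie the saturated bridge, the methylene carbons C8 and C5, to the bridgehead carbons C2 and C4. C5-C8 rises to a double bond, and these two carbons leave as ethene, each still bearing its two hydrogens.

The reactant has three bridges of two carbons each between C2 and C4, and any two of them make a six-membered ring. Besides the saturated bridge, there are two bridges with a double bond. In one, C1 is attached to C2 and C6 to C4, and C1-C6 is the double bond; each of these two carbons bears a cyano group. In the other, C11 is attached to C2 and C3 to C4, and C3-C11 is the double bond; C11 bears the phenyl group and C3 bears one hydrogen. C2 and C4 each bear one hydrogen and are stereocentres as drawn.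

C2-C1, C2-C11, C6-C4 and C4-C3 gain double-bond character, and C1-C6 and C3-C11, drawn double in the reactant, become bonds of a benzene ring. That new ring consists of C1, C2, C11, C3, C4 and C6. Its two cyano groups stand on the neighbouring carbons C1 and C6, its phenyl group on C11, and its hydrogens on C2, C3 and C4.

On geometries from B3LYP-D3(BJ)/def2-SVP throughout: electronic energies in the gas phase, with barriers from the reactant at its lowest located minimum.

This step's barrier reads 30.8 kcal/mol at B3LYP-D3(BJ)/def2-SVP and 28.1 kcal/mol at B3LYP-D3(BJ)/def2-TZVP, a move by -2.7 kcal/mol.

Its class, 112 steps computed alike, has a median of -2.5 kcal/mol for that change, with eight of ten from -2.8 kcal/mol to -2.1 kcal/mol: this step lies inside that span.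

The barrier at B3LYP-D3(BJ)/def2-SVP with the class's median added came within 0.4 kcal/mol of the barrier at B3LYP-D3(BJ)/def2-TZVP in eight of ten or more of these steps: allow for as much on a next step of the class.

On this step itself 30.8 kcal/mol with the median added gives 28.3 kcal/mol, 0.2 kcal/mol from the 28.1 kcal/mol at B3LYP-D3(BJ)/def2-TZVP: within that allowance; without the median added the miss is 2.7 kcal/mol; this step is itself among the 112 steps counted. B3LYP-D3(BJ)/def2-TZVP puts this step's barrier too low: on the same geometries ωB97M-V/def2-TZVP gives 36.6 kcal/mol.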